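On seeing `C=[C:6]=[N+:9]=[C-:2][NH:5][C:7](=O)O` and `C=[C:6]([N:9]=[C:2]=[NH:5])[C:7](=O)O`, the forecaster thought of a carboxyl group that wanders within one molecule. As drawn, C7 carries the acid group and is bonded to N5. In the product C7 is bonded to C6. The bond C7-N5 breaks and the bond C7-C6 forms, and the chain from N5 through C2 and N9 to C6 links the two ends of the shift. The drawn reactant carries a formal positive charge on N9 and a formal negative charge on C2, while the drawn product carries no formal charges.

What would the transition state look like? The forecaster reasoned that the five reacting atoms would close a ring of comfortable size for a shift in one motion. It reasoned that the charge-separated reactant should lie high in energy and that the neutral product should lie well below it. From that difference the forecaster inferred that the transition state would be early. The departing bond was expected to be only somewhat stretched, and the arriving bond was expected to be still clearly beyond the length of a full bond.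

How high would the barrier be? The forecaster argued that relief of the charge separation should make the shift easier than an ordinary neutral migration of this kind. It thought that parting the carboxyl carbon from nitrogen would still cost something, and that this carbon would have to rehybridize partway. From these two considerations the forecaster guessed a value of middling height.

Now the geometry, beginning with the new bond. At the saddle point the reacting atoms form a ring of five atoms, and the optimised structure has a C7-C6 distance of 1.97 Å at the transition state, to be set beside a C7-C6 distance of 1.51 Å at the product end of the path. The blind forecast of 2.15 Å for C7-C6 at the transition state came out 0.18 Å too long.

The bond to nitrogen is the next question. It starts from a C7-N5 distance of 1.40 Å at the reactant end of the path, and the saddle point shows a C7-N5 distance of 1.71 Å at the transition state. For this distance, the forecast of 1.65 Å for C7-N5 came out 0.06 Å too short, which counts as a hit.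

What motion carries the molecule over the top? The structure has a single imaginary frequency of 650i cm-1. Within that mode, of the stretching of the two forming and breaking bonds in the imaginary mode, C7-C6 makes up 62%, and of the stretching of the two forming and breaking bonds in the imaginary mode, C7-N5 makes up 38%. On the course of the path, the path runs in one stage, and along the path C7-C6 and C7-N5 change together.

How far have the bonds come? A convention is needed here: bond orders are Wiberg bond orders in the IAO basis and charges are IAO charges, at B3LYP-D3(BJ)/def2-SVP. The analysis finds C7-C6 with a bond order of 0.47 at the transition state and C7-N5 with a bond order of 0.59. Counted as progress, C7-C6 stands at 48% of its change in bond order, and C7-N5 stands at 43% of its change in bond order. The chain between the two ends also takes part, with N5-C2 with a bond order of 1.65, N9-C2 with a bond order of 1.70 and C6-N9 with a bond order of 1.33. On average the two forming and breaking bonds stand at 46% of their change in bond order. As to where the saddle point lies along the way, the blind forecast that the transition state would be early does not hold: the transition state is central.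

How do the charges on the migrating carbon and its two partners look? The migrating carbon appears as C7 with a charge of 0.58 e at the reactant end of the path and as C7 with a charge of 0.48 e at the transition state. The nitrogen it leaves appears as N5 with a charge of -0.28 e at the reactant end of the path and as N5 with a charge of -0.29 e at the transition state. The carbon it joins appears as C6 with a charge of 0.15 e at the reactant end of the path and as C6 with a charge of 0.09 e at the transition state.

The energies remain, and they need their convention: unless something else is named, an energy here is an electronic energy at ωB97M-V/def2-TZVP on geometries from B3LYP-D3(BJ)/def2-SVP in the gas phase, and a barrier is counted from the minimum at the reactant end of the path. From one end of the path to the other the calculation gives a -36.7 kcal/mol reaction energy in electronic energy between the minima at the two ends of the path at ωB97M-V/def2-TZVP//B3LYP-D3(BJ)/def2-SVP in the gas phase. The climb to the saddle point comes out as a barrier of 50.3 kcal/mol in electronic energy above the minimum at the reactant end of the path at ωB97M-V/def2-TZVP//B3LYP-D3(BJ)/def2-SVP in the gas phase. The blind forecast of 22.0 kcal/mol for the barrier in electronic energy above the minimum at the reactant end of the path at ωB97M-V/def2-TZVP//B3LYP-D3(BJ)/def2-SVP in the gas phase came out 28.3 kcal/mol too low.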